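Student: Which bonds change in `CC[N:9](/[CH:3]=[N:4]/C1CCC1)[C:7](C)=O>>CC/[N:9]=[CH:3]/[N:4](C1CCC1)[C:7](C)=O`, and what barrier does the step have?

Tutor: Start with the two bonds at C7: C7-N4 has to form and C7-N9 has to break. As drawn, from left to right, this step is a 1,3-shift of an acyl group between the two nitrogens of an amidine. Take the reactant `CC[N:9](/[CH:3]=[N:4]/C1CCC1)[C:7](C)=O` atom by atom. Its core is a chain of three atoms, N9, C3 and N4, with C3 in the middle. N9 has three neighbours: an ethyl carbon, C3 and the carbonyl carbon C7. C7 bears a methyl group and a doubly bonded oxygen, which makes it part of an acetyl group. C3 bears one hydrogen and is double-bonded to N4, and N4 carries a cyclobutyl group, a four-membered carbon ring. Neither molecule bears a formal charge. C7 is the atom shared by both of the bonds named at the start. In the product `CC/[N:9]=[CH:3]/[N:4]([C:7](C)=O)C1CCC1`, the acetyl group stands on N4. N9-C3 rises to a double bond, and C3-N4 drops to a single bond. N4 now bears C3, C7 and the cyclobutyl group, while N9 bears the ethyl group and C3.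

Barriers from the reactant at its lowest located minimum, in electronic energy, in the gas phase, on geometries optimised at B3LYP-D3(BJ)/def2-SVP. The barrier of this step: 40.4 kcal/mol at B3LYP-D3(BJ)/def2-SVP; 41.3 kcal/mol at ωB97M-V/def2-TZVP; the move, +0.9 kcal/mol. In its class the 86 steps computed alike have a median move of +1.4 kcal/mol; the middle eight tenths reach from +0.6 kcal/mol to +2.0 kcal/mol: this step lies inside that span. For a next step computed alike, put the ωB97M-V/def2-TZVP barrier at the B3LYP-D3(BJ)/def2-SVP barrier plus the class's median, allowance 0.8 kcal/mol: the sum lay that near in eight of ten or more of the steps counted. With nothing added this step's barriers at B3LYP-D3(BJ)/def2-SVP and at ωB97M-V/def2-TZVP lie 0.9 kcal/mol apart; the sum comes to 41.8 kcal/mol with the median, 0.5 kcal/mol away: within the allowance. This step does not belong to the 86 steps counted.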